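Two bonds have to be made and two broken in `c1n[c:4](C2CC2)[n:5][n:3][cH:8]1.COB(OC)[C:7]#[CH:6]>>COB(OC)[c:7]1[c:4](C2CC2)nc[cH:8][cH:6]1.[N:5]#[N:3]`: C8-C6 and C4-C7 form, C8-N3 and N5-C4 break.

As drawn, from left to right, this step is a Diels-Alder reaction of a triazine or pyridazine with an alkyne in which dinitrogen leaves in the same kinetic step. From the saddle point the path followed at this level leads down to the aromatic ring and dinitrogen and passes the bicyclic adduct's geometry without stopping at a minimum.

What can be read off the structures? The ring of `[cH:8]1cn[c:4](C2CC2)[n:5][n:3]1` has six atoms, and so does the ring of `COB(OC)[c:7]1[cH:6][cH:8]cn[c:4]1C1CC1`. The alkyne is `[CH:6]#[C:7]B(OC)OC`. The cyclopropyl group stands on C4 and the dimethoxyboryl group on C7. C4-C7 closes the new ring, so the two groups end up on adjacent ring atoms. N3 and N5 leave as `N#N`.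

That leaves the energy open. How high is the saddle point between these structures? How does its height depend on the kind of energy quoted? From which zero is it counted? And where does the step end?

The height needs a convention: unless something else is named, an energy here is an electronic energy at ωB97M-V/def2-TZVP on geometries from B3LYP-D3(BJ)/def2-SVP in the gas phase and a barrier is counted from the separated molecules. For this step the calculation finds a 20.9 kcal/mol barrier above the separated molecules, in electronic energy at ωB97M-V/def2-TZVP//B3LYP-D3(BJ)/def2-SVP in the gas phase. That number is one of several correct answers for the same saddle point.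

Does the height stay put when the bare electronic energy gives way to other kinds of energy? Zero-point energy is the vibrational energy that a molecule keeps even in its ground state. With that term in place, the saddle point has a 21.8 kcal/mol barrier above the separated molecules, in electronic energy with zero-point energy at ωB97M-V/def2-TZVP//B3LYP-D3(BJ)/def2-SVP in the gas phase. The next kind on the ladder brings a 21.2 kcal/mol barrier above the separated molecules, in enthalpy at ωB97M-V/def2-TZVP//B3LYP-D3(BJ)/def2-SVP in the gas phase. Then comes a 36.2 kcal/mol barrier above the separated molecules, in free energy (harmonic, 1 atm) at ωB97M-V/def2-TZVP//B3LYP-D3(BJ)/def2-SVP in the gas phase. Another treatment of the low modes yields a 36.5 kcal/mol barrier above the separated molecules, in free energy (low modes after Grimme, 1 atm) at ωB97M-V/def2-TZVP//B3LYP-D3(BJ)/def2-SVP in the gas phase. A change of standard state gives a 34.3 kcal/mol barrier above the separated molecules, in free energy (harmonic, 1 M) at ωB97M-V/def2-TZVP//B3LYP-D3(BJ)/def2-SVP in the gas phase. With both changes the calculation arrives at a 34.6 kcal/mol barrier above the separated molecules, in free energy (low modes after Grimme, 1 M) at ωB97M-V/def2-TZVP//B3LYP-D3(BJ)/def2-SVP in the gas phase.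

From where is the barrier counted? Taken from a second zero, the saddle point has a 28.0 kcal/mol barrier above the complex of the two partners, in electronic energy at ωB97M-V/def2-TZVP//B3LYP-D3(BJ)/def2-SVP in the gas phase. The free-energy count from that zero comes to a 31.6 kcal/mol barrier above the complex of the two partners, in free energy (harmonic, 1 atm) at ωB97M-V/def2-TZVP//B3LYP-D3(BJ)/def2-SVP in the gas phase.

How far apart do the two zeros lie at the level of the geometries? Counted from the complex of the two partners the barrier in electronic energy at B3LYP-D3(BJ)/def2-SVP in the gas phase is 9.5 kcal/mol higher than counted from the separated molecules. The depth of the complex is no sharp number here: in a double-zeta basis close partners borrow each other's basis functions, and that lowers both the complex and the transition state by a few kcal/mol against the separated molecules.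

Where does the step lead, once the saddle point is passed? The step has a reaction energy of -87.1 kcal/mol between the minima at the two ends of the path, in electronic energy at ωB97M-V/def2-TZVP//B3LYP-D3(BJ)/def2-SVP in the gas phase. The path also has a reaction energy of -84.6 kcal/mol between the minima at the two ends of the path, in electronic energy at B3LYP-D3(BJ)/def2-SVP in the gas phase.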